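`C[Si](C)(C)C[C-:3]([N+:7]#[C:8]C)[C:2](C)=[O:5]>>C[Si](C)(C)C[c:3]1[n:7][c:8](C)[o:5][c:2]1C`

`C[C:8]#[N+:7][C-:3](C)[C:2](C)=[O:5]>>C[c:8]1[n:7][c:3](C)[c:2](C)[o:5]1`

The pair shown is made of two reactions of a single class: each time, from left to right as drawn, a ring closure of a C-acyl nitrile ylide to an oxazole.

Same in both members: a methyl on C8, a methyl on C2, and the open chain O5, C2, C3, N7, C8 on the left-hand side. In that chain O5 is double-bonded to C2, C2 single-bonded to C3, C3 bonded to N7, and N7 triple-bonded to C8, with a formal plus on N7 and a formal minus on C3. On the right-hand side each member has a neutral oxazole, a five-membered ring.

New on the right: C8-O5, the one bond that forms, and it closes the ring. Writing the ring with localised bonds, C3-C2 gains double-bond character and C2-O5 drops to a single bond. The triple bond C8-N7 is lost, and a double bond stands between those two atoms.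

The one group changed sits on C3. The methyl member carries a methyl there. The (trimethylsilyl)methyl member carries a methylene carbon bonded to C3, with the silicon bonded to that methylene carbon. C3 is an atom whose bonds change, through C3-C2, and the group stands directly on it on both sides: on the left on the formally negative carbon, on the right on the ring carbon between N7 and C2.

Right-hand side less left-hand side, taken between the reactant and the product, each at its lowest located minimum: that is either member's reaction energy; reaction energies are ranked with their signs, the more negative being the lower, and not ranked at 1.0 kcal/mol or less apart; reactants and products keep the structures optimised at B3LYP-D3(BJ)/def2-SVP, at whichever level their energy is computed; what is compared throughout is the electronic reaction energy in the gas phase.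

The reaction energies at B3LYP/def2-SVP are -42.3 kcal/mol (the (trimethylsilyl)methyl member) and -44.1 kcal/mol (the methyl member), so that the methyl member lies 1.8 kcal/mol lower.

For the reaction energy at B3LYP-D3(BJ)/def2-SVP the calculation returns -41.6 kcal/mol for the (trimethylsilyl)methyl member and -44.0 kcal/mol for the methyl member: a difference of 2.4 kcal/mol, and the methyl member lies lower.

The difference, the methyl member's reaction energy less the (trimethylsilyl)methyl member's, is itself a reaction energy: that of a formal exchange, the methyl member's reaction run forwards and the (trimethylsilyl)methyl member's run backwards.

From B3LYP/def2-SVP to B3LYP-D3(BJ)/def2-SVP, +0.7 kcal/mol is the shift of the (trimethylsilyl)methyl member's reaction energy and +0.1 kcal/mol that of the methyl member's: the difference goes from -1.8 kcal/mol to -2.4 kcal/mol, a change of 0.6 kcal/mol.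

Within the class (40 counted pairs from 41 reactions), signs aside, the median is 0.6 kcal/mol for a reaction energy's shift and 0.5 kcal/mol for a difference's change, and 0.7 kcal/mol bounds the change in eight pairs out of ten; a lower member is named at B3LYP/def2-SVP in 26 pairs; at B3LYP-D3(BJ)/def2-SVP that member stays lower in 25, gives way in none, and the call is too close in 1; this pair is one of the pairs counted for the class.

If a further pair from the class is to be judged, carry the difference at B3LYP/def2-SVP over unchanged; eight times out of ten the difference at B3LYP-D3(BJ)/def2-SVP lies within 0.7 kcal/mol of that; of the 26 ranked pairs the ranking survives in 25; for a single reaction energy the median shift is 0.6 kcal/mol: above a difference's 0.5 kcal/mol, yet under twice that; agreement between the two settings is counted; the accuracy of either level is a separate matter.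

Held against that rule, this pair's difference changes by 0.6 kcal/mol, within the rule's 0.7 kcal/mol; the methyl member stays the lower member, at B3LYP/def2-SVP and at B3LYP-D3(BJ)/def2-SVP.

How often such an estimate holds was counted on some computed cases of the class; for further cases it may hold less often.

On the same geometries the more reliable ωB97M-V/def2-TZVP gives reaction energies of -50.4 kcal/mol for the (trimethylsilyl)methyl member and -52.3 kcal/mol for the methyl member.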